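The forecaster had the structures, the bonds that change, the level of theory and the medium before it; it had no number from the calculation, neither an energy nor a length. The step is `N#CC[N:6]=[N+:7]=[N-:4].FC(F)(F)c1cccc(C[C:1]#[CH:8])c1>>N#CC[n:6]1[n:7][n:4][c:1](Cc2cccc(C(F)(F)F)c2)[cH:8]1`. The step drawn here, read from left to right, is a 1,3-dipolar cycloaddition of an azide to an alkyne. Partner A is `N#CC[N:6]=[N+:7]=[N-:4]`, which bears N4, N6 and N7, and partner B is `[CH:8]#[C:1]Cc1cccc(C(F)(F)F)c1`, which bears C1 and C8. In partner A a methylene group joins the cyano group to N6, and the azide chain runs from N6 through N7 to the terminal N4. In partner B the triple bond lies between C8, which carries the terminal hydrogen, and C1, which carries a second methylene group. That methylene group leads to a benzene ring with a trifluoromethyl group on it. Two bonds form, N6-C8 and N4-C1. The drawn product holds a ring of five atoms, with the cyanomethyl group on one ring nitrogen and the substituted benzyl group on a ring carbon.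

From these structures the forecaster reasoned toward a barrier. It reasoned that the cyano group would pull electron density out of the azide and make it a slightly better electron acceptor. The forecaster judged the trifluoromethyl group too remote from the triple bond to matter electronically. It concluded that neither partner would be strongly polarised, and it concluded that no strong electronic bias would ease the step. The barrier should then be that of an unactivated alkyne meeting an azide. For the geometry, the forecaster mistook N4 for the more nucleophilic end of the azide, which is in fact the substituted nitrogen, N6. The forecaster reasoned that N6-C8 would bear a cost from the cyanomethyl group on N6. It expected the two forming bonds to differ slightly, with N4-C1 the shorter and N6-C8 the longer. At the transition state the triple bond should only have begun to bend, and the azide should only have begun to curve. The forecaster reasoned that a strongly exothermic step would reach its transition state early.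

For the energies that follow, the setting, unless another is named: electronic energy, M06-2X/def2-TZVP//B3LYP-D3(BJ)/def2-SVP, the gas phase, with a barrier measured from the complex of the two partners. The path has a single stage, and its saddle point has a single imaginary frequency of 390i cm-1. Among the frontier orbitals, the gap from the HOMO of partner B to the LUMO of partner A at B3LYP-D3(BJ)/def2-SVP, 5.7 eV, is smaller than the gap from the HOMO of partner A to the LUMO of partner B at B3LYP-D3(BJ)/def2-SVP, 6.8 eV. Reaching the saddle point costs each partner energy: the electronic distortion energy of partner A at B3LYP-D3(BJ)/def2-SVP in the gas phase, 18.2 kcal/mol, is larger than that of partner B, 7.7 kcal/mol. Against that cost stands an electronic interaction energy of -12.5 kcal/mol between the two distorted partners at the transition state at B3LYP-D3(BJ)/def2-SVP in the gas phase. The path carries a 13.5 kcal/mol barrier at B3LYP-D3(BJ)/def2-SVP in the gas phase, in electronic energy, above the separated molecules. The climb comes out as a 24.6 kcal/mol barrier at M06-2X/def2-TZVP//B3LYP-D3(BJ)/def2-SVP in the gas phase, in electronic energy, above the complex of the two partners. The blind forecast of 26.5 kcal/mol for the barrier in electronic energy above the complex of the two partners at M06-2X/def2-TZVP//B3LYP-D3(BJ)/def2-SVP in the gas phase lies 1.9 kcal/mol over the calculated value and counts as a hit. The same path ends in the product and carries a reaction energy of -68.1 kcal/mol at M06-2X/def2-TZVP//B3LYP-D3(BJ)/def2-SVP in the gas phase, in electronic energy, between the minima at the two ends of the path.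

Geometry comes next. The optimised structure has N6-C8 at 2.21 Å at the transition state. The forecast of 2.25 Å for N6-C8 is 0.04 Å longer than the calculated value and counts as a hit. The other new contact stands at N4-C1 at 2.19 Å. The forecast of 2.15 Å for N4-C1 is 0.04 Å shorter than the calculated value and counts as a hit. The finished ring has N6-C8 at 1.36 Å at the product end of the path and N4-C1 at 1.37 Å.

For the progress of the bonds and the flow of electrons, the charges are IAO charges and the bond orders are of Wiberg's kind, in the IAO basis, at B3LYP-D3(BJ)/def2-SVP. Partner B has given up 0.03 e of charge at the transition state, and partner A has taken up 0.03 e of charge at the transition state. Of the stretching of the two forming bonds in the imaginary mode, N6-C8 makes up 40%. The saddle point shows a bond order of 0.27 for N6-C8 at the transition state and a bond order of 0.29 for N4-C1. Within the azide and alkyne units it shows a bond order of 2.14 for N7-N4 and a bond order of 2.54 for C8-C1. On average the two forming bonds stand at 22% of their change in bond order, and at the transition state, N6-C8 and N4-C1 are about equally far along. The blind forecast that the transition state would be early holds: this is an early transition state.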